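A: Here is the step: `C1N(Cc2ccc(-c3c(-c4c(OC[CH:1]=[CH2:5])[c:3]c(O)c(C(C)C)c4)noc3NC(C3CC3)=O)cc2)CCC(N(C)C)C1>>c1(c(C(C)C)cc(-c2c(c(on2)NC(C2CC2)=O)-c2ccc(CN3CCC(N(C)C)CC3)cc2)c2[c:3]1[C@@H:1](CO2)[CH2:5])O`. C3 is the radical carbon of the central benzene ring and bears no hydrogen. One ring neighbour of C3 carries the allyloxy oxygen, and the other carries the hydroxyl group. The allyl group hangs from that oxygen through a methylene, which is joined to C1, the inner alkene carbon. C5 is the terminal alkene carbon. The isoxazole ring sits on the ring carbon next to the one bearing the oxygen, and the isopropyl group sits next to the hydroxyl carbon.

B: Which bonds have to change?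

A: C1-C3 forms, and C5-C1 becomes a single bond. Nothing breaks as drawn. The drawing shows a closure of a five-membered ring by an aryl radical on an allyl group.

B: The alkene offers two carbons, and the drawing bonds C3 to the inner one. What does the product carry at C5?

A: C5 is a methylene radical hanging from C1, which is now a stereocentre on the new ring.

B: How far apart are C1 and C3 at the saddle point, and what has happened to the alkene bond there?

A: The calculation shows C1-C3 of length 2.38 Å at the saddle point, with C5-C1 at 1.34 Å in the transition state. Beside that stands C5-C1 measuring 1.32 Å at the reactant end. The new ring carries a C1-C3 length of 1.52 Å at the end of the path, with C5-C1 of length 1.49 Å in the path's last minimum.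

B: And the energies? How high is the barrier, and where does the step finish?

A: For the energies, the measure is gas-phase free energy (Grimme's treatment of low modes, 1 atm and 298 K), from the minimum at the start of the path. Coordinates and energies stem from OrbMol v2, a neural network potential. The ring closure faces a barrier of 2.6 kcal/mol. The step comes with a -37.2 kcal/mol reaction energy between the minima at either end. The barrier is that of one starting conformer. The potential was built to copy ωB97M-V/def2-TZVPD.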